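`O=c1o[cH:7][cH:8][cH:6][cH:9]1.C1CC1[CH:2]=[CH2:5]>>O=C1O[C@@H:7]2[CH:8]=[CH:6][C@H:9]1[C@@H:2](C1CC1)[CH2:5]2`

`O=c1o[cH:7][cH:8][cH:6][cH:9]1.FC(F)(F)[CH:2]=[CH2:5]>>O=C1O[C@@H:7]2[CH:8]=[CH:6][C@H:9]1[C@@H:2](C(F)(F)F)[CH2:5]2`

Read from left to right, both reactions drawn here are of one class: each is a Diels-Alder reaction of a 2-pyrone with an alkene.

One group is all that differs between the two drawings: on C2 of the alkene, the cyclopropyl member carries a cyclopropyl ring and the trifluoromethyl member a trifluoromethyl group. The diene in both is the same pyrone, a six-membered ring of five carbons and one oxygen, with a carbonyl group next to that oxygen. C7 is the ring carbon bonded to the ring oxygen and C9 the ring carbon bonded to the carbonyl carbon; these are the two ends of the diene, with C8 and C6 between them. In the alkene partner, C2 bears the group and one hydrogen, and C5 is a methylene end. In both reactions two bonds form, C9-C2 and C7-C5, and no bond breaks outright. C8-C7 and C9-C6 each drop to a single bond, C6-C8 rises to a double bond, and C2-C5 drops to a single bond. The changed group sits directly on a reacting atom: C2 is the carbon that forms the new bond to C9. Each product is a bridged bicyclic lactone: C9 and C7 are the bridgeheads, joined by the intact ester link, by C6-C8 and by C2-C5, and the group stays on C2, next to bridgehead C9.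

The numbers compared are barriers at B3LYP-D3(BJ)/def2-SVP in the gas phase; each structure is optimised at B3LYP-D3(BJ)/def2-SVP, and the harmonic frequencies are computed on it at the same level; a gap is called only where it is larger than 1.0 kcal/mol; either member's barrier starts from the separated molecules; for the free energies every molecule counts as an ideal gas at 1 atm and 298.15 K; at the saddle point the two molecules move as one: of two molecules' translation and rotation only one molecule's is left, and the free energy counts that loss where the electronic energy does not.

For the cyclopropyl member the barrier in electronic energy is 16.4 kcal/mol, for the trifluoromethyl member it is 14.4 kcal/mol: the two lie 2.0 kcal/mol apart, and the trifluoromethyl member has the lower barrier.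

In free energy the calculation gives 31.0 kcal/mol for the cyclopropyl member and 29.4 kcal/mol for the trifluoromethyl member: the two lie 1.6 kcal/mol apart, and the trifluoromethyl member has the lower barrier.

With the change of the kind of energy the cyclopropyl member's barrier moves by +14.6 kcal/mol and the trifluoromethyl member's by +15.0 kcal/mol; the gap, the trifluoromethyl member's barrier less the cyclopropyl member's, goes from -2.0 kcal/mol to -1.6 kcal/mol: a move of 0.4 kcal/mol.

Over 178 counted pairs, made of 125 reactions of this class, the median size of a barrier's move is 15.0 kcal/mol, that of a gap's move 0.4 kcal/mol; 0.7 kcal/mol or less holds for eight of ten gaps; the order that is called in electronic energy, in 128 pairs, stands in free energy in 116, is turned round in 1 and is too close to call in 11; this pair is one of those counted.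

As for a further pair of this class, the gap in electronic energy carries over to free energy as it is, within 0.7 kcal/mol in eight cases of ten; against a gap's 0.4 kcal/mol, a barrier's own median move is 15.0 kcal/mol: twice as much or more; how true the harmonic treatment is lies outside these numbers.

With 0.4 kcal/mol, the move of this pair's gap lies within the 0.7 kcal/mol that eight of ten keep; the trifluoromethyl member has the lower barrier in electronic energy and in free energy alike: the order holds.

How often such an estimate holds was counted on some computed cases of the class; for further cases it may hold less often.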